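`[H]/N=C\C(=N/[H])[N:6]=[O:3].[OH2:2]`

Two bonds have to be made and one has to be broken: N6-O2 forms, O3-H2 forms and O2-H2 breaks. N6-O3 drops to a single bond. Written out, the reaction is `[H]/N=C\C(=N/[H])[N:6]=[O:3].[OH2:2]>>[H]/N=C\C(=N/[H])[N:6]([OH:3])[OH:2]`.

On the left stand two molecules. In `[H]/N=C\C([N:6]=[O:3])=N/[H]`, N6 is doubly bonded to O3 and singly bonded to a carbon. That carbon also carries a carbon-nitrogen double bond, and it is joined to a second carbon with a carbon-nitrogen double bond of its own. The other molecule is plain water, `[OH2:2]`, and O2 and H2 are its reacting atoms. On the right, in `[H]/N=C\C(=N/[H])[N:6]([OH:3])[OH:2]`, N6 holds two oxygens, O2 and O3, and each of them carries a hydrogen. Water has gone across the double bond, with O2 on N6 and the former H2 on O3. The two carbon-nitrogen double bonds are drawn the same on both sides, so the change stays at N6, O3 and the water. Nothing else is drawn on either side. At the transition state, the calculation has the reacting atoms N6, O2, H2 and O3 in a ring of four atoms.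

Anyone planning this addition has three things to ask. Where along the path does the transition state lie? How high is it? Do the bonds change together or one after the other?

For what follows, the level is B3LYP-D3(BJ)/def2-SVP in the gas phase and the energies are given in electronic energy, unless something else is named; a barrier is counted from the complex of the two partners. The bond orders are of Wiberg's kind, in the IAO basis and the charges are IAO charges.

Start on the climb, and look at where O2 stands against N6 and where H2 stands between O2 and O3. 51% into the stretch of the path in which the bonds change, the electronic energy at B3LYP-D3(BJ)/def2-SVP in the gas phase stands at 41.4 kcal/mol above the complex of the two partners; N6-O2 is 1.75 Å long (bond order 0.46), O3-H2 is 1.58 Å long (0.13), O2-H2 is 1.00 Å long (0.72).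

Now for the top of the pass. The transition state comes at 63% of the stretch of the path in which the bonds change, and judged by how far the bond changes have come, the transition state is central.

How high is that pass? The calculation gives a 50.3 kcal/mol barrier in electronic energy above the complex of the two partners at B3LYP-D3(BJ)/def2-SVP in the gas phase. Beside it stands a 52.2 kcal/mol barrier in electronic energy above the complex of the two partners at ωB97M-V/def2-TZVP//B3LYP-D3(BJ)/def2-SVP in the gas phase.

That leaves the question of sequence, and the overall shape of the path comes into it. The path runs in one stage.

How do the bonds stand against each other at the top? N6-O2 is further along than O3-H2 at the transition state, and at the transition state, O2-H2 is less advanced than N6-O2. At the transition state, O2-H2 and O3-H2 are about equally far along.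

And where on the path does each bond reach its halfway mark? N6-O2 is half changed at 55% of the stretch of the path in which the bonds change, O3-H2 is half changed at 65% of that stretch, and O2-H2 is half changed at 64% of that stretch.

Now go to the other side of the transition state and look at the same three bonds, with H2 between O2 and O3 again the atom to watch. 75% into the stretch of the path in which the bonds change, the electronic energy at B3LYP-D3(BJ)/def2-SVP in the gas phase stands at 36.2 kcal/mol above the complex of the two partners; N6-O2 is 1.67 Å long (bond order 0.87), O3-H2 is 1.03 Å long (0.68), O2-H2 is 1.49 Å long (0.18). At 75% of that stretch the path is not yet at its end: the energy there lies 31.2 kcal/mol above the minimum at the product end of the path. The calculation has a reaction energy in electronic energy between the minima at the two ends of the path at B3LYP-D3(BJ)/def2-SVP in the gas phase that comes to 5.0 kcal/mol.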